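`COC(=O)[N:2]=[S@:4](C)[CH2:1][CH:7]=[CH2:8]`

The bonds that have to be made and broken are C8-N2, which forms, and C1-S4, which breaks, in the reaction `COC(=O)[N:2]=[S@:4](C)[CH2:1][CH:7]=[CH2:8]>>COC(=O)[N:2]([CH2:8][CH:7]=[CH2:1])[S:4]C`. The step drawn here, read from left to right, is a [2,3] rearrangement of an allyl sulfilimine to an N-allyl sulfenamide. On the left stands the sulfilimine: S4 carries a methyl group, the allyl chain through C1, and a double bond to N2, and the drawing fixes the configuration at this sulfur. N2 carries a methoxycarbonyl group as its other substituent. The allyl chain runs from the methylene carbon C1 to the alkene carbon C7, which bears one hydrogen, and on to the terminal methylene carbon C8. On the right stands the sulfenamide: N2 has three single bonds, to C8, to S4 and to the carbonyl carbon of the methoxycarbonyl group. S4 has two single bonds, to N2 and to its methyl group, and the drawing marks no configuration there. C7-C1 rises to a double bond and C8-C7 drops to a single bond, with C1 now the terminal methylene carbon of the allyl chain. The two levels differ in how the energy is computed, not in the structures: the geometries are those of B3LYP-D3(BJ)/def2-SVP; a reaction energy is the difference between the reactant and the product, each at its lowest located minimum; electronic energies in the gas phase are used throughout. This step's reaction energy reads -29.7 kcal/mol at B3LYP-D3(BJ)/def2-SVP and -20.7 kcal/mol at ωB97M-V/def2-TZVP, a shift of +9.0 kcal/mol. Over 70 counted steps of this class, the shift has a median of +6.8 kcal/mol, eight of ten from +5.8 kcal/mol to +8.2 kcal/mol; among those counted, this step lies over that span. On a further step of the class, the class's rule gives that step's reaction energy at ωB97M-V/def2-TZVP as the one at B3LYP-D3(BJ)/def2-SVP plus 6.8 kcal/mol, allowing 1.4 kcal/mol, that span's farthest reach from its median; the margin tells how well the one level can stand in for the other in this class, not how accurate either is. Applied to this step, the rule turns -29.7 kcal/mol into -22.9 kcal/mol (plus 6.8 kcal/mol), where ωB97M-V/def2-TZVP gives -20.7 kcal/mol; the two values lie 2.2 kcal/mol apart, outside the margin; the rule aside, 9.0 kcal/mol separates the value at B3LYP-D3(BJ)/def2-SVP from the value at ωB97M-V/def2-TZVP.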